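The step as drawn is `C[C@@H](Oc1ccccc1)[CH:9]=[O+:2][BH3-:5]>>C[C@@H](Oc1ccccc1)[CH2:9][O:2][BH2:5]`. The step drawn here, read from left to right, is a hydride shift from boron to carbon in the Lewis adduct of a borane and a carbonyl compound.

On the left stands `[BH3-:5][O+:2]=[CH:9][C@@H](C)Oc1ccccc1`, a single neutral molecule in which the carbonyl oxygen O2 of an aldehyde carries a borane unit through B5. C9 is the aldehyde carbon and bears one hydrogen as drawn. The carbon next to C9 is a stereocentre, and a phenoxy group and a methyl group sit on it. B5 carries three hydrogens, H5 among them. Formal charges mark the adduct: O2 is drawn positive and B5 negative. B5 and C9 are both bonded to O2, one on either side of it.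

On the right stands `[BH2:5][O:2][CH2:9][C@@H](C)Oc1ccccc1`, again one neutral molecule, now an alkoxyborane with no formal charges. The new bond on the product side is H5-C9, which forms between the hydrogen and the carbonyl carbon. B5-H5 is gone: that bond breaks in the same step. C9-O2, drawn double on the left, drops to a single bond. C9 is now a methylene carbon, with the former H5 as one of its two hydrogens. It has three neighbours on the left and four on the right, whereas B5 holds four bonds on the left and three on the right.

The level is B3LYP-D3(BJ)/def2-SVP in the gas phase, for geometries and harmonic frequencies too; a reaction energy here is the product side's energy less the reactant side's, taken between the reactant and the product, each at its lowest located minimum; in this class one molecule becomes another. A correction of +2.8 kcal/mol leads from this step's reaction energy of -40.0 kcal/mol in electronic energy to -37.2 kcal/mol with zero-point energy. The correction is a change in zero-point energy, the energy that every vibration keeps even at absolute zero: no molecule is gained or lost here, so the correction reflects stiffer or softer vibrations, not more or fewer of them. Over 14,077 computed steps of every class in which one molecule becomes another (up to 26 non-hydrogen atoms), the corrections have their median at 0.0 kcal/mol; -0.9 kcal/mol to +1.8 kcal/mol holds four in five; without a class to go by, the estimate is the electronic reaction energy itself, give or take 1.8 kcal/mol. Among 253 counted steps of this class the median correction is +2.6 kcal/mol; +2.1 kcal/mol to +2.8 kcal/mol holds four in five; this step's own correction lies at the upper end of that range. With the class known, add 2.6 kcal/mol to a further step's electronic reaction energy to get the one with zero-point energy, with a margin of 0.5 kcal/mol, as far as that range reaches from the median; a margin here is on the correction alone, not on the reaction energy's own accuracy. On this step the coarser rule adds nothing: -40.0 kcal/mol against -37.2 kcal/mol computed, 2.8 kcal/mol apart, outside the coarser rule's margin of 1.8 kcal/mol. The class's rule on this step: -40.0 kcal/mol plus 2.6 kcal/mol gives -37.4 kcal/mol, 0.2 kcal/mol from the computed -37.2 kcal/mol, inside the class's margin of 0.5 kcal/mol; on this step the class's rule is the closer of the two.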